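Faced with `CC(=O)O[C:1]1=[CH:7][CH:9]=[CH:6][C@@H:3]1[SiH3:4]>>CC(=O)O[C@@:1]1([SiH3:4])[CH:7]=[CH:9][CH:6]=[CH:3]1`, the forecaster reasoned that the silyl group should leave C3 and arrive at C1 through a bridged transition state. The step drawn here, read from left to right, is a [1,5]-sigmatropic shift of a silyl group around a cyclopentadiene ring. The ring holds five carbon atoms. Going round it from C1 one meets C7, C9, C6 and C3, so C3 and C1 are direct neighbours. In the reactant C1 is a doubly bonded ring carbon that carries the ester group through oxygen, and C3 is a saturated carbon that carries the silyl group and one hydrogen. In the product C1 carries both the silyl group and the ester oxygen, and C3 is a ring carbon with one hydrogen and a double bond to C6. Si4-C1 forms and Si4-C3 breaks. C3-C6 and C7-C9 rise to double bonds. C1-C7 and C9-C6 drop to single bonds.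

The forecaster pictured silicon partially bonded to both C1 and C3 at the transition state. It expected the ring pi system to relax toward a delocalised arrangement at that point. The forecaster argued that a large, polarisable silicon atom should tolerate a three-centre bonding situation. The forecaster thought that long, weak silicon-carbon bonds should make the bridged geometry easy to reach. That alone would argue for an easy step. The ester oxygen was expected to change this picture. In the forecaster's view the lone pair of that oxygen should interact with the diene in the reactant. The forecaster reasoned that C1 would become a saturated carbon bearing silyl and oxygen together, and that the oxygen would be cut off from the diene. The forecaster therefore expected the step to be uphill. The forecaster concluded that gem disubstitution at C1 and the loss of conjugation should add to the barrier. The forecaster inferred that an uphill step would have a late transition state, with Si4-C1 already shorter than Si4-C3.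

The calculation locates the transition state with a single imaginary frequency of 349i cm-1. In that motion, of the stretching of the two forming and breaking bonds in the imaginary mode, Si4-C3 makes up 55%. The geometry of the bond that must break comes next. The reactant minimum has Si4-C3 at 1.92 Å at the reactant end of the path, and the saddle point has Si4-C3 at 2.22 Å at the transition state. The forecast of 2.28 Å for Si4-C3 came out 0.06 Å too long, which counts as a hit. The bond that must form is the other half of the geometry. The optimised product has Si4-C1 at 1.98 Å at the product end of the path, and the saddle point has Si4-C1 at 2.18 Å at the transition state. The forecast of 2.22 Å for Si4-C1 came out 0.04 Å too long, which counts as a hit.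

The height of this saddle point is the next question. What follows is electronic energy at M06-2X/def2-TZVP on geometries from B3LYP-D3(BJ)/def2-SVP in the gas phase wherever nothing else is named, with each barrier counted from the minimum at the reactant end of the path. The climb comes out as a 13.6 kcal/mol barrier in electronic energy above the minimum at the reactant end of the path at M06-2X/def2-TZVP//B3LYP-D3(BJ)/def2-SVP in the gas phase. The blind forecast of 17.0 kcal/mol for the barrier in electronic energy above the minimum at the reactant end of the path at M06-2X/def2-TZVP//B3LYP-D3(BJ)/def2-SVP in the gas phase came out 3.4 kcal/mol too high. Between the two ends of the path stands a reaction energy in electronic energy between the minima at the two ends of the path at M06-2X/def2-TZVP//B3LYP-D3(BJ)/def2-SVP in the gas phase that comes to 8.0 kcal/mol.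

What remains is the electronic state of the ring and of silicon at the saddle point. By bond order is meant the Wiberg bond order in the IAO basis, by charge the IAO charge, at B3LYP-D3(BJ)/def2-SVP. The two bonds to silicon show Si4-C1 with a bond order of 0.42 at the transition state and Si4-C3 with a bond order of 0.38. Around the ring, the calculation has C3-C6 with a bond order of 1.38 and C7-C9 with a bond order of 1.47. The other pair shows C1-C7 with a bond order of 1.28 and C9-C6 with a bond order of 1.41. The charges are best read at two points of the path. For the carbon that gives up silicon, the pair is a charge of -0.38 e on C3 at the reactant end of the path and a charge of -0.25 e on C3 at the transition state. For the carbon that receives it, the pair is a charge of 0.17 e on C1 at the reactant end of the path and a charge of 0.07 e on C1 at the transition state. Silicon itself has a charge of 0.65 e on Si4 at the reactant end of the path and a charge of 0.67 e on Si4 at the transition state.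

How far have the two bonds to silicon come? Si4-C1 stands at 53% of its change in bond order, and Si4-C3 stands at 56% of its change in bond order. On average the two forming and breaking bonds stand at 55% of their change in bond order. At the transition state, Si4-C3 and Si4-C1 are about equally far along. Along the path the bonds change in one stage. The blind forecast that the transition state would be late does not hold: this is a central transition state.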